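Which bonds change in the step `C[C:8]#[N+:2][N-:5]/[CH:9]=[C:10](/C1CCCC1)[CH3:7]>>C/[CH:8]=[N:2]/[N:5]=[CH:9]\[C:10](C1CCCC1)=[CH2:7]`, and what does the calculation give for it?

H7-C8 has to be made and H7-C7 has to be broken. As drawn, from left to right, this step is a [1,6] shift of hydrogen from a methyl group, cis to the dipole on the far carbon of the vinyl group, to the nitrile carbon of an N-vinyl nitrile imine, giving an azine. This shift is one of two rival steps of this nitrile imine, and this calculation does not show it to beat the other, ring closure to a 4H-pyrazole.

The reactant is a nitrile imine. C8, the nitrile carbon, carries a methyl group and is drawn with a triple bond to N2; N2 bears the positive formal charge and N5 the negative one. N5 is bonded to C9, a vinyl carbon with one hydrogen, and C9 has a double bond to C10. C10 bears a cyclopentyl ring of five carbons and the methyl carbon C7, which holds H7 and two other hydrogens. H7 passes from C7 to C8. C7 is then a methylene end with two hydrogens, and C7-C10 rises to a double bond. C10-C9 drops to a single bond and C9-N5 rises to a double bond. The product is an azine and holds no formal charge: N2-C8 is a double bond there, and C8 carries the methyl group and the former H7.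

A reaction energy is the difference between the reactant and the product, each at its lowest located minimum; electronic energies in the gas phase are used throughout; the geometries come from B3LYP-D3(BJ)/def2-SVP and stay the same at both levels. At M06-2X/def2-TZVP this step's reaction energy is -20.4 kcal/mol; at ωB97M-V/def2-TZVP it is -23.8 kcal/mol; that is a shift of -3.4 kcal/mol. In this class, with 99 steps counted, the median shift is -3.7 kcal/mol and eight of ten fall between -5.1 kcal/mol and -2.9 kcal/mol; this step is among those counted and lies inside that span. With a further step of this class in hand, the reaction energy at ωB97M-V/def2-TZVP is estimated as the one at M06-2X/def2-TZVP less 3.7 kcal/mol; 1.4 kcal/mol is the margin, as far as that span reaches from the median; the margin is on the shift between the two levels alone, not on how accurate either level is. This step by the rule: -20.4 kcal/mol less 3.7 kcal/mol comes to -24.1 kcal/mol; at ωB97M-V/def2-TZVP the calculation gives -23.8 kcal/mol, a gap of 0.3 kcal/mol, inside the margin; if the 3.7 kcal/mol is left out, the gap comes to 3.4 kcal/mol.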